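In `[H]/N=C(/N)[CH2:5]/[C:1]([OH:4])=[CH:3]/C>>[H]/N=C(/N)[CH2:5][CH:3](C)/[C-:1]=[O+:4]/[H]`, the bond to be made is C5-C3 and the bond to be broken is C5-C1. In this step, as in every member of its class, a carbon-carbon bond forms, a carbon-carbon bond breaks, a carbon-oxygen single bond becomes a double bond and a carbon-carbon double bond becomes a single bond; the members are steps that start from one molecule, all from a public data set and recomputed here. For the class it counts which bonds change and which of them share an atom, nothing else in the molecule; no member has more than 10 non-hydrogen atoms. The reactant is an enol. C1 carries the hydroxyl oxygen O4 and shares its double bond with C3, and C3 bears a methyl group and one hydrogen. C5 is a methylene carbon that links C1 to an amidine carbon, and this amidine carbon holds an imino nitrogen with its hydrogen and an amino nitrogen. C5 is thus attached to C1 in the reactant and to C3 in the product, a shift between neighbouring carbons that takes the amidine group along with it. At the saddle point, C1, C3 and C5 form a three-membered ring, with O4 outside it. C1-C3 drops to a single bond and C1-O4 rises to a double bond. In the product, the new C5-C3 bond makes C3 a saturated branching carbon, bearing C5, C1, the methyl group and its hydrogen. C1 has two neighbours, C3 and O4, and carries a formal negative charge. O4, bonded to C1 and to its hydrogen, carries a formal positive charge. On geometries from B3LYP-D3(BJ)/def2-SVP throughout: electronic energies in the gas phase, with barriers from the minimum at the reactant end of the path. The barrier of this step: 79.1 kcal/mol at B3LYP-D3(BJ)/def2-SVP; 76.6 kcal/mol at ωB97M-V/def2-TZVP; the move, -2.5 kcal/mol. Its class, 73 steps computed alike, has a median of -2.7 kcal/mol for that change, with eight of ten from -4.4 kcal/mol to -0.3 kcal/mol: this step lies inside that span. Take the barrier at B3LYP-D3(BJ)/def2-SVP of a next step computed alike and add the median of its class; the barrier at ωB97M-V/def2-TZVP should lie within 2.4 kcal/mol of that: of the steps counted, eight of ten or more bear that out. If nothing is added, this step's barrier at B3LYP-D3(BJ)/def2-SVP is 2.5 kcal/mol off the one at ωB97M-V/def2-TZVP; with the median added the sum reads 76.4 kcal/mol and misses by 0.2 kcal/mol: within the allowance. The 73 steps counted include this step.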